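`C=CC[N+:7](=[CH2:2])[O-:3].COB(OC)[C:6]#[CH:1]>>C=CC[N:7]1[CH2:2][C:6](B(OC)OC)=[CH:1][O:3]1`

`C=CC[N+:7](=[CH2:2])[O-:3].CC(C)(C)[C:6]#[CH:1]>>C=CC[N:7]1[CH2:2][C:6](C(C)(C)C)=[CH:1][O:3]1`

The two reactions shown share their class: either one, taken from left to right as drawn, is a 1,3-dipolar cycloaddition of a nitrone to an alkyne.

Same in both, the dimethoxyboryl member and the tert-butyl member: the left-hand side starts from the nitrone `C=CC[N+:7](=[CH2:2])[O-:3]`, with an allyl group on N7, a double bond from N7 to the methylene carbon C2, a plus charge on N7 and a minus charge on O3. Its partner on the left is a terminal alkyne, with the triple bond C6-C1 and a hydrogen on C1. The right-hand side of each member is one neutral molecule: a five-membered ring running N7, C2, C6, C1, O3 and back to N7.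

Two bonds form, C2-C6 and O3-C1. C2-N7 drops to a single bond, and C6-C1, triple on the left, is a double bond on the right. The formal charges on N7 and O3 are gone too. No pair of bonded atoms comes apart.

The one thing changed between the members is the group on C6: dimethoxyboryl in one, tert-butyl in the other. Note for later: it sits directly on an atom whose bonds change, on both sides. On the left, C6 holds it at the alkyne end opposite C1. On the right, C6 is the ring carbon that holds it, bonded to C2 through the new bond and to C1 through the double bond.

The level B3LYP-D3(BJ)/def2-SVP and the gas phase are common to the four reaction energies; two reaction energies within 1.0 kcal/mol of each other are too close to call; otherwise the more negative one is named as the lower; reactants and products keep the structures optimised at B3LYP-D3(BJ)/def2-SVP, where their harmonic frequencies are computed as well; both reaction energies are defined alike: the difference between the separate, relaxed molecules of the two sides, with the left-hand side subtracted; the conditions behind a free energy are an ideal gas at 1 atm for each molecule, and 298.15 K; both reactions join two molecules into one; the entropy lost with the free motion of two molecules enters only the free energy, with a plus sign.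

The reaction energies in electronic energy are -49.4 kcal/mol (the dimethoxyboryl member) and -50.2 kcal/mol (the tert-butyl member): too close to call, the difference being 0.8 kcal/mol.

The dimethoxyboryl member's reaction energy in free energy amounts to -31.2 kcal/mol, the tert-butyl member's to -33.2 kcal/mol: a difference of 2.0 kcal/mol, and the tert-butyl member lies lower.

The tert-butyl member's reaction energy less the dimethoxyboryl member's equals the energy of an exchange on paper, in which the tert-butyl member's reaction runs forwards and the dimethoxyboryl member's backwards.

From electronic energy to free energy, +18.2 kcal/mol is the shift of the dimethoxyboryl member's reaction energy and +17.0 kcal/mol that of the tert-butyl member's; the difference was -0.8 kcal/mol and becomes -2.0 kcal/mol: a change of 1.2 kcal/mol.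

Within the class (480 counted pairs from 459 reactions), this change of the kind of energy shifts a reaction energy by 16.8 kcal/mol and the difference within a pair by 0.5 kcal/mol, median sizes; in eight pairs out of ten the difference changes by at most 1.1 kcal/mol; a lower member can be named in electronic energy in 313 pairs: in free energy the same member is lower in 283, the other in none, and the call is too close in 30; this pair was itself counted for the class.

Given a further pair from this class, take the difference as it stands in electronic energy and use that value in free energy: eight pairs out of ten stay within 1.1 kcal/mol; the ranking is kept in 283 of 313 ranked pairs; one reaction energy alone shifts by 16.8 kcal/mol in the median, at least double the 0.5 kcal/mol of a difference; agreement between the two settings is counted; the accuracy of the harmonic treatment is a separate matter.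

Held against that rule, this pair's difference changes by 1.2 kcal/mol, outside the rule's 1.1 kcal/mol; the call is too close in electronic energy; in free energy the lower reaction energy belongs to the tert-butyl member.

How often such an estimate holds was counted on some computed cases of the class; for further cases it may hold less often.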